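Question: in the rearrangement `C/[C:9](O)=[C:1](\O)[CH:5](C)[CH:4]=O>>C[C:9](O)([CH:4]=O)/[C:1](O)=[CH:5]/C`, how high is the barrier, how long are the two changing carbon-carbon bonds at the transition state, and where does that transition state lie between the two sides?

The forecaster could see the drawn structures of `C/[C:9](O)=[C:1](\O)[CH:5](C)[CH:4]=O` and `C/[CH:5]=[C:1](\O)[C:9](C)(O)[CH:4]=O`, the list of bonds that change, and the method; it could see no number of the calculation. The drawn structures say this much. The formyl carbon C4 sits on C5 in the reactant and on C9 in the product. C4-C5 breaks and C9-C4 forms. C9-C1 drops to a single bond, and C1-C5 rises to a double bond. The four reacting atoms C4, C5, C1 and C9 make up a ring of four at the transition state. Both hydroxyl groups keep their carbons, C1 and C9, on both sides.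

The forecaster reasoned that the migrating carbon would have to bridge both ends of the three-carbon unit at once. It reasoned that the carbonyl group of the formyl carbon could take up electron density as the old bond stretched, and that this would make the shift feasible. The forecaster thought that such a shift would demand much bond stretching before the new bond could pay for it, so it expected a costly step. The forecaster pictured both changing bonds as long at the transition state, and it expected the forming bond to be slightly the longer of the two. The forecaster judged reactant and product to be enols of like stability, so it expected a central transition state.

The RGD1 data set reports no path followed from this saddle point at a DFT level; it assigned the saddle point to this reaction with a trained classifier. The saddle point and the energies are the set's: electronic energies at B3LYP-D3/TZVP in the gas phase, each side as the set optimised it. Ours, at B3LYP-D3(BJ)/def2-SVP on the set's geometries, are the bond orders (Wiberg, IAO basis) and the IAO charges.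

For the geometry of the four-membered ring, the calculation gives lengths of 1.84 Å for C9-C4 and 1.84 Å for C4-C5 at the transition state. The bond orders there describe C9-C4 with a bond order of 0.57 and C4-C5 with a bond order of 0.58. On the shares of change: C9-C4 has made 59% of its change in bond order, and C4-C5 has made 42% of its change in bond order. The flanking bonds appear as C1-C5 with a bond order of 1.18 and C9-C1 with a bond order of 1.10. For the energies, the calculation gives a 47.3 kcal/mol barrier above the reactant. The balance between the two sides is a reaction energy that comes to -2.2 kcal/mol. For the back reaction the calculation gives a reverse barrier above the product that comes to 49.5 kcal/mol.

Now the verdicts, item by item. On the forming bond: the blind forecast of 2.18 Å for C9-C4 at the transition state came out 0.34 Å too long. On the breaking bond: the forecast of 2.10 Å for C4-C5 came out 0.26 Å too long. On the position of the transition state: the blind forecast that the transition state would be central holds: the transition state is central. On the energy: the blind forecast of 38.0 kcal/mol for the barrier came out 9.3 kcal/mol too low.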